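How far does the barrier of this silyl shift differ from one level of theory to the next?

Let us begin with the reactant as drawn, `CCO[C:3]1=[CH:5][C@@H:1]([Si:8](C)(C)C)[CH:2]=[CH:7]1`. It is a five-membered carbon ring. C1 is the one saturated ring carbon, and it carries a hydrogen and the trimethylsilyl group, bonded through Si8. Its ring neighbours are C5 and C2. C5 links C1 to C3, which carries the ethoxy group, and C7 links C2 to C3. The ring has two double bonds, C3-C5 and C2-C7.

Now look at the product, `CCO[C:3]1=[CH:7][C@H:2]([Si:8](C)(C)C)[CH:1]=[CH:5]1`. The silyl group stands on C2, so Si8-C2 forms and Si8-C1 breaks. In the same step, C1-C5 and C7-C3 each rise to a double bond, while C2-C7 and C3-C5 each drop to a single bond.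

The saddle point of this step and the minima on both sides were optimised at B3LYP-D3(BJ)/def2-SVP. Every other level here is a single point on those geometries. How high is the saddle point, what separates the two sides, and what do the other levels give?

Barriers are counted from the reactant at its lowest located minimum; unless something else is named they are given in electronic energy, in the gas phase, at B3LYP-D3(BJ)/def2-SVP. The calculation gives a 17.8 kcal/mol barrier in electronic energy above the reactant at its lowest located minimum at B3LYP-D3(BJ)/def2-SVP in the gas phase. Between the two sides stands a reaction energy in electronic energy between the separate, relaxed molecules of the two sides at B3LYP-D3(BJ)/def2-SVP in the gas phase that comes to 0.0 kcal/mol.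

What happens with the dispersion term left out and the basis set kept? The single points yield a 19.4 kcal/mol barrier in electronic energy above the reactant at its lowest located minimum at B3LYP/def2-SVP//B3LYP-D3(BJ)/def2-SVP in the gas phase. For the two sides, they yield a reaction energy in electronic energy between the separate, relaxed molecules of the two sides at B3LYP/def2-SVP//B3LYP-D3(BJ)/def2-SVP in the gas phase that comes to 0.0 kcal/mol. At B3LYP-D3(BJ)/def2-SVP, in electronic energy, the D3(BJ) dispersion term lowers the barrier, counted from the reactant at its lowest located minimum, by 1.5 kcal/mol.

Next, keep the dispersion term and change the basis set. Here the single points yield a 17.6 kcal/mol barrier in electronic energy above the reactant at its lowest located minimum at B3LYP-D3(BJ)/6-31G(d)//B3LYP-D3(BJ)/def2-SVP in the gas phase. The two sides are separated by a reaction energy in electronic energy between the separate, relaxed molecules of the two sides at B3LYP-D3(BJ)/6-31G(d)//B3LYP-D3(BJ)/def2-SVP in the gas phase that comes to 0.0 kcal/mol. Going from B3LYP-D3(BJ)/def2-SVP to B3LYP-D3(BJ)/6-31G(d)//B3LYP-D3(BJ)/def2-SVP, in electronic energy in the gas phase, moves the barrier, counted from the reactant at its lowest located minimum, by 0.2 kcal/mol, which counts as about the same.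

What remains is another functional on the original basis set. The calculation now arrives at an 18.2 kcal/mol barrier in electronic energy above the reactant at its lowest located minimum at ωB97X-D/def2-SVP//B3LYP-D3(BJ)/def2-SVP in the gas phase. Between the two sides we find a reaction energy in electronic energy between the separate, relaxed molecules of the two sides at ωB97X-D/def2-SVP//B3LYP-D3(BJ)/def2-SVP in the gas phase that comes to 0.0 kcal/mol. Going from B3LYP-D3(BJ)/def2-SVP to ωB97X-D/def2-SVP//B3LYP-D3(BJ)/def2-SVP, in electronic energy in the gas phase, moves the barrier, counted from the reactant at its lowest located minimum, by 0.4 kcal/mol, which counts as about the same.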